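The question is how far the barrier of the step below differs from one level of theory to the next when the structures stay as optimised at one level.

In `[CH2:6]=[O+:1][O-:2].CC(=O)N[C:7](C)=[CH2:9]>>CC(=O)N[C@@:7]1(C)[O:2][O:1][CH2:6][CH2:9]1`, C7 carries a methyl group and the nitrogen of an acetamido group, and C9, its neighbour across the double bond, is a bare methylene end. On the other partner, C6 is a methylene end as well, doubly bonded to O1, the middle atom with the formal positive charge, and O2 is the terminal oxygen with the formal negative charge. As drawn, from left to right, this step is a 1,3-dipolar cycloaddition of a carbonyl oxide to an alkene. Two bonds form, C6-C9 and O2-C7. C6-O1 drops to a single bond, and C9-C7 drops to a single bond. The product holds a five-membered ring of C7, O2, O1, C6 and C9, with the methyl and acetamido groups both on C7. The transition state has the exo shape, with methyl as the reference group.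

The saddle point and the minima on both sides were optimised at B3LYP-D3(BJ)/def2-SVP, and every other level is a single point on those geometries. What does going to each other level do to the barrier? How high is the barrier at each level? What reaction energy does each level give?

What follows is electronic energy at B3LYP-D3(BJ)/def2-SVP in the gas phase wherever nothing else is named, with each barrier counted from the complex of the two partners. Begin with the two levels that keep the method of the geometry's own level and change the basis set. For the first of these, in electronic energy in the gas phase, the change from B3LYP-D3(BJ)/def2-SVP to B3LYP-D3(BJ)/6-31G(d)//B3LYP-D3(BJ)/def2-SVP moves the barrier, counted from the complex of the two partners, by 0.1 kcal/mol, which counts as about the same. For the second, in electronic energy in the gas phase, the change from B3LYP-D3(BJ)/def2-SVP to B3LYP-D3(BJ)/def2-TZVP//B3LYP-D3(BJ)/def2-SVP moves the barrier, counted from the complex of the two partners, by 0.0 kcal/mol, which counts as about the same. Two levels with other method names remain. With the first of them, in electronic energy in the gas phase, the change from B3LYP-D3(BJ)/def2-SVP to M06-2X/6-311+G(d,p)//B3LYP-D3(BJ)/def2-SVP moves the barrier, counted from the complex of the two partners, by 0.8 kcal/mol, which counts as about the same. With the last, in electronic energy in the gas phase, the change from B3LYP-D3(BJ)/def2-SVP to ωB97X-D/def2-SVP//B3LYP-D3(BJ)/def2-SVP raises the barrier, counted from the complex of the two partners, by 1.1 kcal/mol.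

Now the barriers themselves, in the same order of levels, opening with the geometry's own. The calculation finds a barrier in electronic energy above the complex of the two partners at B3LYP-D3(BJ)/def2-SVP in the gas phase that comes to 1.7 kcal/mol. The first single point yields a barrier in electronic energy above the complex of the two partners at B3LYP-D3(BJ)/6-31G(d)//B3LYP-D3(BJ)/def2-SVP in the gas phase that comes to 1.6 kcal/mol. The second brings a barrier in electronic energy above the complex of the two partners at B3LYP-D3(BJ)/def2-TZVP//B3LYP-D3(BJ)/def2-SVP in the gas phase that comes to 1.7 kcal/mol. The third has a barrier in electronic energy above the complex of the two partners at M06-2X/6-311+G(d,p)//B3LYP-D3(BJ)/def2-SVP in the gas phase that comes to 2.5 kcal/mol. The fourth has a barrier in electronic energy above the complex of the two partners at ωB97X-D/def2-SVP//B3LYP-D3(BJ)/def2-SVP in the gas phase that comes to 2.8 kcal/mol.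

How do the two ends of the path compare, from the complex of the partners to the five-membered ring? The geometry's own level gives a -55.9 kcal/mol reaction energy in electronic energy between the minima at the two ends of the path at B3LYP-D3(BJ)/def2-SVP in the gas phase. The two single points with the changed basis sets give a -57.0 kcal/mol reaction energy in electronic energy between the minima at the two ends of the path at B3LYP-D3(BJ)/6-31G(d)//B3LYP-D3(BJ)/def2-SVP in the gas phase and a -51.1 kcal/mol reaction energy in electronic energy between the minima at the two ends of the path at B3LYP-D3(BJ)/def2-TZVP//B3LYP-D3(BJ)/def2-SVP in the gas phase. The two remaining levels give a -61.1 kcal/mol reaction energy in electronic energy between the minima at the two ends of the path at M06-2X/6-311+G(d,p)//B3LYP-D3(BJ)/def2-SVP in the gas phase and a -63.9 kcal/mol reaction energy in electronic energy between the minima at the two ends of the path at ωB97X-D/def2-SVP//B3LYP-D3(BJ)/def2-SVP in the gas phase.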